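The groups on and next to the reacting atoms are the place to start, and the reaction as drawn is `N#CC[C:6]#[N+:5][S-:2].O=C/[CH:9]=[CH:1]/c1ccco1>>N#CC[C:6]1=[N:5][S:2][C@@H:1](c2ccco2)[C@@H:9]1C=O`. As drawn, from left to right, this step is a 1,3-dipolar cycloaddition of a nitrile sulfide to an alkene.

The left-hand molecule is a short chain. Its terminal sulfur, S2, bears the formal negative charge and is bonded to N5, which bears the formal positive charge. N5 is joined by a triple bond to C6, and C6 carries a methylene group whose other bond goes to a cyano group. That cyano group keeps its bonds on both sides of the arrow. The partner is an aldehyde with a carbon-carbon double bond, C9-C1, drawn as the E isomer. C9 stands directly next to the formyl group and carries one hydrogen. C1 carries one hydrogen and a furan ring, attached through the ring carbon next to the ring oxygen. The furan and the formyl group are unchanged on the right-hand side.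

Two bonds form: C6-C9 and S2-C1. C6 attaches to the carbon that bears the formyl group, and S2 attaches to the carbon that bears the furan. In the same step C6-N5 drops to a double bond and C9-C1 drops to a single bond. What is new on the right is a neutral five-membered ring of C6, N5, S2, C1 and C9, with a carbon-nitrogen double bond in it. C6 now bears the cyanomethyl group outside the ring, C9 the formyl group and a hydrogen, and C1 the furan and a hydrogen. C1 and C9 are now stereocentres, each drawn with a defined configuration.

Gas phase, electronic energies, barriers from the complex of the two partners; the geometries come from B3LYP-D3(BJ)/def2-SVP. The two molecules first bind to a complex that lies 4.4 kcal/mol below them at B3LYP/def2-SVP; from the separated molecules the saddle point stands at 7.0 kcal/mol: the barriers here count from the complex, where the climb starts. The depth of the complex is no sharp number here: in a double-zeta basis close partners borrow each other's basis functions, and that lowers both the complex and the transition state by a few kcal/mol against the separated molecules. 11.4 kcal/mol at B3LYP/def2-SVP, 9.1 kcal/mol at B3LYP-D3(BJ)/def2-SVP: this step's barrier moves by -2.3 kcal/mol between the two. That move has a median of -2.7 kcal/mol in its class (667 steps computed alike) and runs from -3.8 kcal/mol to -1.2 kcal/mol in eight of ten: this step lies inside that span. For a next step of this class computed alike: add the class's median to the barrier at B3LYP/def2-SVP and allow for 1.5 kcal/mol: in eight of ten or more of these steps the sum lay that near the barrier at B3LYP-D3(BJ)/def2-SVP. For this step the sum is 8.7 kcal/mol and the barrier at B3LYP-D3(BJ)/def2-SVP 9.1 kcal/mol: 0.4 kcal/mol apart, within the allowance; with nothing added the two barriers lie 2.3 kcal/mol apart; this step is itself among the 667 steps counted.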